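The bonds to be made in `O=[C:9]=[CH2:7].C[C:2](F)=[C:6]=O>>C[C@@:2]1(F)[C:9](=O)[CH2:7][C:6]1=O` are C7-C6 and C9-C2; of the bonds already there, C7-C9 drops to a single bond and C2-C6 drops to a single bond. As drawn, from left to right, this step is a [2+2] cycloaddition of two ketenes to a cyclobutane-1,3-dione.

What are the two molecules? On one side stands `[CH2:7]=[C:9]=O`, the parent ketene. Its C7 is a methylene end with two hydrogens, double-bonded to C9, and C9 holds its oxygen by a double bond as well. On the other side stands `C[C:2](F)=[C:6]=O`. Here the end carbon C2 carries a methyl group and a fluorine in place of those two hydrogens, it is double-bonded to C6, and C6 bears the oxygen.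

Which atoms meet? You pair the methylene end C7 of the parent ketene with C6, the central carbon of the substituted ketene. You then pair C9, the central carbon of the parent ketene, with the substituted end C2. Each molecule thus offers its end carbon to the central carbon of the other. Does any atom leave? None does: every atom of both ketenes is still there on the right, and the methyl group and the fluorine stay on C2.

What is new in `C[C:2]1(F)[C:9](=O)[CH2:7][C:6]1=O`? A four-membered ring runs through C2, C9, C7 and C6. C2 now bears the methyl group, the fluorine and the two ring carbons C9 and C6, while C7 is a methylene group between two ketone carbons.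

Barriers from the separated molecules, in electronic energy, in the gas phase, on geometries optimised at B3LYP-D3(BJ)/def2-SVP. At B3LYP-D3(BJ)/def2-SVP this step's barrier is 4.4 kcal/mol, at ωB97M-V/def2-TZVP 9.1 kcal/mol: a move by +4.7 kcal/mol. In its class, 99 steps computed alike, the same change comes to +4.6 kcal/mol in the median and to between +3.6 kcal/mol and +5.9 kcal/mol in eight of ten: this step lies inside that span. What to allow for on a next step of this class computed alike: 1.3 kcal/mol around the barrier at B3LYP-D3(BJ)/def2-SVP with the class's median added, as in eight of ten or more of these steps. For this step the sum is 9.0 kcal/mol and the barrier at ωB97M-V/def2-TZVP 9.1 kcal/mol: 0.1 kcal/mol apart, within the allowance.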